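A: The amide nitrogen with its bromoacetyl group and its allyl group stays the same on both sides of this step: `[CoH:5]<-1(<-[CH2:3]=[CH:4]1CN(C(CBr)=O)CC=C)(<-[C-]#[O+])(<-[C-:1]#[O+])<-[P:6](C)(c1ccccc1)C>>[Co:5](<-[P:6](C)(c1ccccc1)C)([C@@H:4]([CH3:3])CN(C(=O)CBr)CC=C)(<-[C-]#[O+])<-[C-:1]#[O+]`.

B: The step is a hydride shift from cobalt to the end carbon of a bound alkene.

A: What sits on the metal?

B: The ligands on Co5 at the start include dimethylphenylphosphine and two carbon monoxide ligands. Co5 also carries H5 and holds the alkene C3-C4 side-on. C4 bears the methylene group that leads to the amide nitrogen.

A: On to the calculation behind this walk.

B: The origin of both energies and geometries is OrbMol v2 (a neural network potential); OrbMol v2 approximates ωB97M-V/def2-TZVPD, and a small network trained at that level on similar steps corrected energies and geometries alike.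

A: Which atoms take part?

B: C3-H5 forms, and Co5-H5 and Co5-C3 pass into an agostic contact. In the drawing of the end, C4 is bonded to Co5 and C3 is a methyl group.

A: Does that drawing show every contact on the metal?

B: Though it is not drawn, at the end H5 and C3 are still held by Co5, an agostic contact.

A: How does the alkene sit against the hydride at the start?

B: The alkene starts turned across the bond from Co5 to H5 and must line up on the way.

A: And where does P6 stand on the metal?

B: At the start P6 stands opposite H5 on Co5, and at the end it stands beside H5.

A: Which spin state did we use?

B: The complex was taken as a singlet at all three points.

A: Now the shape. How far along is the new bond?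

B: C3-H5 is 1.63 Å at the saddle and 1.17 Å after the step.

A: And the contacts that H5 and C3 have with the metal?

B: At the saddle point Co5-H5 reads 1.49 Å; it is 1.46 Å before the step and 1.72 Å after the step. Co5-C3 is 2.06 Å before the step, 2.11 Å in the transition structure and 2.19 Å after the step.

A: What happens to the alkene itself?

B: C4-C3 runs from 1.39 Å before the step to 1.40 Å at the saddle point and to 1.50 Å after the step. At the transition state Co5-C4 is 2.08 Å, after the step 1.96 Å.

A: What angles frame the moving hydrogen?

B: The angle Co5-H5-C3 measures 85° at the saddle. The angle C4-Co5-H5 measures 89° at the transition state.

A: Does the carbon monoxide ligand at C1 take any part?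

B: Co5-C1 is 1.77 Å before the step, 1.78 Å in the transition state and 1.74 Å after the step.

A: Then the energies. What is their footing?

B: Barriers are counted from the starting minimum, as gas-phase electronic energy.

A: What does the step cost?

B: This step has a barrier of 12.6 kcal/mol. The path was followed from one initial conformer.

A: Where does it end up?

B: The second minimum sits 3.4 kcal/mol above the first. That leaves a barrier of 9.2 kcal/mol for the way back.

A: Does anything about the moving hydrogen stay outside these energies?

B: Zero-point energy is missing from the electronic energies, and a hydrogen moves in this step.

A: What about other arrangements on the metal?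

B: Forms with the ligands rearranged were not computed.

A: And the bromoacetyl and allyl groups, did they get a turn?

B: No other reactive group of the molecule was examined. Which carbon ends on cobalt was set by the drawing and not found by the calculation.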